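The bonds to be made in `COC[N:4]=[N+:3]=[N-:5].COCC[C:6]#[CH:7]>>COCC[c:6]1[n:4](COC)[n:3][n:5][cH:7]1` are N4-C6 and N5-C7. N4 bears the methoxymethyl group, C6 bears the methoxyethyl chain, and C7 bears a hydrogen. Closing N4-C6 and N5-C7 joins N4, N3, N5, C7 and C6 into a ring of five atoms.

As drawn, from left to right, this step is a 1,3-dipolar cycloaddition of an azide to an alkyne.

What remains open is how high this step stands, and what kind of height is meant. One saddle point joins these two ends, and its barrier can be quoted as several numbers, all of them correct. Which number belongs to which kind of energy, and how far apart do those numbers lie?

The bare electronic energy is the place to start. Unless something else is named, an energy here is an electronic energy at ωB97M-V/def2-TZVP on geometries from B3LYP-D3(BJ)/def2-SVP in the gas phase and a barrier is counted from the complex of the two partners. On that footing, the step has a barrier that comes to 25.0 kcal/mol above the complex of the two partners, in electronic energy at ωB97M-V/def2-TZVP//B3LYP-D3(BJ)/def2-SVP in the gas phase.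

What happens once the vibrations of the molecules enter the count? Zero-point energy is the next kind to try, and with it the step has a barrier that comes to 25.0 kcal/mol above the complex of the two partners, in electronic energy with zero-point energy at ωB97M-V/def2-TZVP//B3LYP-D3(BJ)/def2-SVP in the gas phase.

Does the picture alter when the count moves on to enthalpy? In the calculation, the same saddle point has a barrier that comes to 23.9 kcal/mol above the complex of the two partners, in enthalpy at ωB97M-V/def2-TZVP//B3LYP-D3(BJ)/def2-SVP in the gas phase.

Free energy brings a further question, since it comes here in two treatments of the low modes. How far apart do the two treatments stand? With the harmonic treatment, the step has a barrier that comes to 27.3 kcal/mol above the complex of the two partners, in free energy (harmonic, 1 atm) at ωB97M-V/def2-TZVP//B3LYP-D3(BJ)/def2-SVP in the gas phase. With the other treatment, it has a barrier that comes to 26.5 kcal/mol above the complex of the two partners, in free energy (low modes after Grimme, 1 atm) at ωB97M-V/def2-TZVP//B3LYP-D3(BJ)/def2-SVP in the gas phase.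

One choice is left, and that is the standard state. For dissolved species, the standard state of a free energy is the reference concentration at which each species is taken to be present. What becomes of the barrier on that reference? The harmonic treatment now gives a barrier that comes to 27.3 kcal/mol above the complex of the two partners, in free energy (harmonic, 1 M) at ωB97M-V/def2-TZVP//B3LYP-D3(BJ)/def2-SVP in the gas phase. The other treatment gives a barrier that comes to 26.5 kcal/mol above the complex of the two partners, in free energy (low modes after Grimme, 1 M) at ωB97M-V/def2-TZVP//B3LYP-D3(BJ)/def2-SVP in the gas phase.

Where does the step lead, once the ring has closed?

The path has a reaction energy that comes to -66.0 kcal/mol between the minima at the two ends of the path, in electronic energy at ωB97M-V/def2-TZVP//B3LYP-D3(BJ)/def2-SVP in the gas phase.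

The calculation also shows a reaction energy that comes to -63.7 kcal/mol between the minima at the two ends of the path, in electronic energy at B3LYP-D3(BJ)/def2-SVP in the gas phase.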